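`C=CC[N+:2](=[CH2:4])[O-:7].C[Se][CH:6]=[CH2:9]`

Two bonds have to be made in this step, C4-C6 and O7-C9, and no bond is broken outright, as you can read from the reaction as drawn: `C=CC[N+:2](=[CH2:4])[O-:7].C[Se][CH:6]=[CH2:9]>>C=CC[N:2]1[CH2:4][C@H:6]([Se]C)[CH2:9][O:7]1`. The step drawn here, read from left to right, is a 1,3-dipolar cycloaddition of a nitrone to an alkene.

What are the two molecules? On the left stands the nitrone `C=CC[N+:2](=[CH2:4])[O-:7]`. Its nitrogen, N2, carries a formal positive charge and three substituents: an allyl group, the oxygen O7 with a formal negative charge, and the methylene carbon C4, joined to N2 by a double bond. Its partner is `[CH2:9]=[CH:6][Se]C`, methyl vinyl selenide, with a methylselenyl group on C6, and C6 is double-bonded to the methylene end C9.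

Which atoms meet? C4 of the nitrone bonds to C6, the carbon that bears selenium, and O7 bonds to C9, the terminal methylene carbon. You see two carbon-carbon double bonds in the drawing, one in the vinyl group of the selenide and one at the end of the allyl group. Which of them reacts? The vinyl one: the allyl double bond stands unchanged on the right of the arrow, and the allyl group stays on N2. C4-N2 drops to a single bond, and C6-C9 drops to a single bond. N2-O7 is drawn as a single bond on both sides of the arrow. At the saddle point the reacting atoms form a ring of five atoms, and the shape is endo.

What is new in the product `C=CC[N:2]1[CH2:4][C@H:6]([Se]C)[CH2:9][O:7]1`? It has a saturated five-membered ring of N2, C4, C6, C9 and O7, an isoxazolidine, with both formal charges gone. C6 now bears the methylselenyl group and one hydrogen, and it is a stereocentre as drawn.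

Gas phase, electronic energies, barriers from the separated molecules; the geometries come from B3LYP-D3(BJ)/def2-SVP. This step's barrier reads 15.2 kcal/mol at B3LYP/def2-SVP and 6.4 kcal/mol at B3LYP-D3(BJ)/def2-SVP, a move by -8.8 kcal/mol. Its class, 299 steps computed alike, has a median of -8.6 kcal/mol for that change, with eight of ten from -10.1 kcal/mol to -7.3 kcal/mol: this step lies inside that span. The barrier at B3LYP/def2-SVP with the class's median added came within 1.5 kcal/mol of the barrier at B3LYP-D3(BJ)/def2-SVP in eight of ten or more of these steps: allow for as much on a next step of the class. Tried on this step: 6.6 kcal/mol expected, 6.4 kcal/mol found at B3LYP-D3(BJ)/def2-SVP: off by 0.2 kcal/mol, inside the allowance.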